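Two bonds have to be broken in `C[C:2]1=[C:5](c2ccco2)[N:7](C)[C:9](=[O:1])[C:4]1=[O:6]>>C[C:2](/[C:5](c1ccco1)=[N:7]/C)=[C:4]=[O:6].[C-:9]#[O+:1]`: N7-C9 and C9-C4. Nothing forms between atoms that were apart. The drawing shows a five-membered ring with a methyl group on N7, a methyl group on C2, a furan ring on C5, and two neighbouring carbonyl groups at C9 and C4. With N7-C9 and C9-C4 gone, C9 leaves with its oxygen O1 as carbon monoxide, and the ring is open. What remains of the ring has to rearrange its bonds. N7-C5 rises to a double bond, which gives the imine. C4-C2 rises to a double bond, which gives the ketene unit, with O6 on C4. C2-C5 drops to a single bond. C9-O1 ends as the triple bond of carbon monoxide.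

The step drawn here, read from left to right, is a loss of carbon monoxide from a pyrrole-2,3-dione to an imidoylketene.

A synthetic chemist wants a price for this step and some idea of how much that price depends on the method. How high is the barrier? What is the reaction energy between the two sides? How far do these numbers differ from level to level?

The saddle point and the minima on both sides were optimised at B3LYP-D3(BJ)/def2-SVP, and each other level below is a single point on those structures. The level is B3LYP-D3(BJ)/def2-SVP in the gas phase and the energies are given in electronic energy, unless something else is named; a barrier is counted from the reactant at its lowest located minimum.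

For the optimised structures, the calculation gives a barrier of 53.2 kcal/mol in electronic energy above the reactant at its lowest located minimum at B3LYP-D3(BJ)/def2-SVP in the gas phase. Across the whole change from the ring to the two products stands a 44.4 kcal/mol reaction energy in electronic energy between the separate, relaxed molecules of the two sides at B3LYP-D3(BJ)/def2-SVP in the gas phase.

Now the basis set changes and the functional stays. This single point brings a barrier of 47.5 kcal/mol in electronic energy above the reactant at its lowest located minimum at B3LYP-D3(BJ)/def2-TZVP//B3LYP-D3(BJ)/def2-SVP in the gas phase. Going from B3LYP-D3(BJ)/def2-SVP to B3LYP-D3(BJ)/def2-TZVP//B3LYP-D3(BJ)/def2-SVP, in electronic energy in the gas phase, lowers the barrier, counted from the reactant at its lowest located minimum, by 5.7 kcal/mol. For the two sides of the reaction, the same level has a 35.4 kcal/mol reaction energy in electronic energy between the separate, relaxed molecules of the two sides at B3LYP-D3(BJ)/def2-TZVP//B3LYP-D3(BJ)/def2-SVP in the gas phase.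

The next two levels change functional and basis set both. The first of them brings a barrier of 48.4 kcal/mol in electronic energy above the reactant at its lowest located minimum at M06-2X/6-311+G(d,p)//B3LYP-D3(BJ)/def2-SVP in the gas phase. Going from B3LYP-D3(BJ)/def2-SVP to M06-2X/6-311+G(d,p)//B3LYP-D3(BJ)/def2-SVP, in electronic energy in the gas phase, lowers the barrier, counted from the reactant at its lowest located minimum, by 4.7 kcal/mol. Its figure for the reaction is a 33.1 kcal/mol reaction energy in electronic energy between the separate, relaxed molecules of the two sides at M06-2X/6-311+G(d,p)//B3LYP-D3(BJ)/def2-SVP in the gas phase.

The second of them brings a barrier of 52.5 kcal/mol in electronic energy above the reactant at its lowest located minimum at ωB97X-D/def2-TZVP//B3LYP-D3(BJ)/def2-SVP in the gas phase. Going from B3LYP-D3(BJ)/def2-SVP to ωB97X-D/def2-TZVP//B3LYP-D3(BJ)/def2-SVP, in electronic energy in the gas phase, moves the barrier, counted from the reactant at its lowest located minimum, by 0.7 kcal/mol, which counts as about the same. Its figure for the reaction is a 37.1 kcal/mol reaction energy in electronic energy between the separate, relaxed molecules of the two sides at ωB97X-D/def2-TZVP//B3LYP-D3(BJ)/def2-SVP in the gas phase.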